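`CC(C)(C)O[C:8]1=[C:6](C)[CH2:7][S:5](=O)(=O)[CH2:2]1`

Two bonds have to break in this step, C2-S5 and C7-S5, and both belong to the sulfur atom S5. C2-C8 rises to a double bond, C6-C7 rises to a double bond, and C8-C6 drops to a single bond. The reactant `C[C:6]1=[C:8](OC(C)(C)C)[CH2:2][S:5](=O)(=O)[CH2:7]1` has a five-membered ring of C8, C6, C7, S5 and C2. C8 bears the tert-butoxy group, C6 bears the methyl group, and S5 carries two oxygen atoms. C2 and C7 are the two methylene carbons of the ring, and they become the two methylene ends of the open-chain diene `C=C(C)C(=C)OC(C)(C)C`. The second product is sulfur dioxide, `O=S=O`.

The saddle point of this step and the minima on both sides were optimised at B3LYP-D3(BJ)/def2-SVP in the gas phase. Every other level in this account is a single point on those geometries. How high is the barrier at the level of the geometry, and what is the reaction energy there? What do the other levels give for these two quantities, and how large is the shift of each barrier against the level of the geometry?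

Energies are given in electronic energy at B3LYP-D3(BJ)/def2-SVP in the gas phase, unless something else is named, and a barrier is counted from the reactant at its lowest located minimum. For the loss of sulfur dioxide from the ring, the calculation gives a 20.2 kcal/mol barrier in electronic energy above the reactant at its lowest located minimum at B3LYP-D3(BJ)/def2-SVP in the gas phase. The reaction itself has a reaction energy of 10.3 kcal/mol in electronic energy between the separate, relaxed molecules of the two sides at B3LYP-D3(BJ)/def2-SVP in the gas phase.

The dispersion term is the first thing to take away. What is the barrier now? On those geometries the step has a 19.9 kcal/mol barrier in electronic energy above the reactant at its lowest located minimum at B3LYP/def2-SVP//B3LYP-D3(BJ)/def2-SVP in the gas phase. The reaction on the same geometries has a reaction energy of 2.4 kcal/mol in electronic energy between the separate, relaxed molecules of the two sides at B3LYP/def2-SVP//B3LYP-D3(BJ)/def2-SVP in the gas phase. At B3LYP-D3(BJ)/def2-SVP, in electronic energy, the D3(BJ) dispersion term moves the barrier, counted from the reactant at its lowest located minimum, by 0.3 kcal/mol, which counts as about the same.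

With the dispersion term back in place, the basis set is exchanged. What do the two quantities come to here? The saddle point comes out with a 22.3 kcal/mol barrier in electronic energy above the reactant at its lowest located minimum at B3LYP-D3(BJ)/6-31G(d)//B3LYP-D3(BJ)/def2-SVP in the gas phase. The reaction comes out with a reaction energy of 14.1 kcal/mol in electronic energy between the separate, relaxed molecules of the two sides at B3LYP-D3(BJ)/6-31G(d)//B3LYP-D3(BJ)/def2-SVP in the gas phase. In electronic energy in the gas phase, the change from B3LYP-D3(BJ)/def2-SVP to B3LYP-D3(BJ)/6-31G(d)//B3LYP-D3(BJ)/def2-SVP raises the barrier, counted from the reactant at its lowest located minimum, by 2.1 kcal/mol.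

The next level keeps the basis set of the level of the geometry and carries a different name in front of it. How far does the barrier lie from the reactant on those geometries? The answer is a 26.6 kcal/mol barrier in electronic energy above the reactant at its lowest located minimum at PBE0-D3(BJ)/def2-SVP//B3LYP-D3(BJ)/def2-SVP in the gas phase. The two sides of the reaction are then separated by a reaction energy of 21.9 kcal/mol in electronic energy between the separate, relaxed molecules of the two sides at PBE0-D3(BJ)/def2-SVP//B3LYP-D3(BJ)/def2-SVP in the gas phase. In electronic energy in the gas phase, the change from B3LYP-D3(BJ)/def2-SVP to PBE0-D3(BJ)/def2-SVP//B3LYP-D3(BJ)/def2-SVP raises the barrier, counted from the reactant at its lowest located minimum, by 6.4 kcal/mol.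

The basis set is exchanged once more. On the same geometries the step has a 31.4 kcal/mol barrier in electronic energy above the reactant at its lowest located minimum at PBE0-D3(BJ)/def2-TZVP//B3LYP-D3(BJ)/def2-SVP in the gas phase. The figure for the reaction is a reaction energy of 27.0 kcal/mol in electronic energy between the separate, relaxed molecules of the two sides at PBE0-D3(BJ)/def2-TZVP//B3LYP-D3(BJ)/def2-SVP in the gas phase. In electronic energy in the gas phase, the change from B3LYP-D3(BJ)/def2-SVP to PBE0-D3(BJ)/def2-TZVP//B3LYP-D3(BJ)/def2-SVP raises the barrier, counted from the reactant at its lowest located minimum, by 11.2 kcal/mol.

One level remains, with the basis set of the previous level under another name in front. What does it give for the saddle point and for the reaction? The saddle point stands at a 33.5 kcal/mol barrier in electronic energy above the reactant at its lowest located minimum at ωB97M-V/def2-TZVP//B3LYP-D3(BJ)/def2-SVP in the gas phase. The reaction stands at a reaction energy of 19.0 kcal/mol in electronic energy between the separate, relaxed molecules of the two sides at ωB97M-V/def2-TZVP//B3LYP-D3(BJ)/def2-SVP in the gas phase. In electronic energy in the gas phase, the change from B3LYP-D3(BJ)/def2-SVP to ωB97M-V/def2-TZVP//B3LYP-D3(BJ)/def2-SVP raises the barrier, counted from the reactant at its lowest located minimum, by 13.3 kcal/mol.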